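Start with the drawing and read it group by group: `C[C:4](C)=[C:5]=O.CC[C:7]#[C:2]C>>CC[C:7]1=[C:2](C)[C:5](=O)[C:4]1(C)C`. What sits on the reacting atoms? C4 carries two methyl groups and a double bond to C5. C5 carries the doubly bonded oxygen and no other group. On the other partner, C2 bears a methyl group and C7 an ethyl group, and a triple bond joins the two. Which bonds must change? C4-C7 forms, and so does C5-C2. C4-C5 drops to a single bond, and C2-C7 ends as a double bond. The product carries a four-membered ring with a ketone in it.

As drawn, from left to right, this step is a [2+2] cycloaddition of a ketene with an alkyne to a cyclobutenone.

What would you expect from these structures alone? The forecaster reasoned that C5 would be the electrophilic site. It argued that the alkyl groups on the alkyne would help only a little. The forecaster concluded that this alkyne should be a sluggish partner, and that the step would face a real barrier. And the energy of the whole step? The forecaster reasoned that two new sigma bonds should outweigh the two pi bonds lost. It expected the carbon-oxygen bond to become an ordinary ketone bond, and it thought that a favourable change. The four-membered ring should give part of that gain back. The forecaster concluded that the step should still run clearly downhill.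

Before any number, you need the convention: unless something else is named, an energy here is an electronic energy at ωB97M-V/def2-TZVP on geometries from B3LYP-D3(BJ)/def2-SVP in the gas phase, and a barrier is counted from the separated molecules. So how high is the saddle point? The calculation finds a barrier in electronic energy above the separated molecules at ωB97M-V/def2-TZVP//B3LYP-D3(BJ)/def2-SVP in the gas phase that comes to 23.3 kcal/mol. The blind forecast of 30.0 kcal/mol for the barrier in electronic energy above the separated molecules at ωB97M-V/def2-TZVP//B3LYP-D3(BJ)/def2-SVP in the gas phase was 6.7 kcal/mol too high.

Is that the one number you may call the barrier? Go through the kinds of energy in turn. Zero-point energy is the vibrational energy that a molecule keeps even in its lowest state. Include it, and you have a barrier in electronic energy with zero-point energy above the separated molecules at ωB97M-V/def2-TZVP//B3LYP-D3(BJ)/def2-SVP in the gas phase that comes to 23.9 kcal/mol. What do the thermal terms do? Next comes a barrier in enthalpy above the separated molecules at ωB97M-V/def2-TZVP//B3LYP-D3(BJ)/def2-SVP in the gas phase that comes to 23.1 kcal/mol. Now pass to free energy, and you reach a barrier in free energy (harmonic, 1 atm) above the separated molecules at ωB97M-V/def2-TZVP//B3LYP-D3(BJ)/def2-SVP in the gas phase that comes to 38.5 kcal/mol. Turn to the low modes, and here you find a barrier in free energy (low modes after Grimme, 1 atm) above the separated molecules at ωB97M-V/def2-TZVP//B3LYP-D3(BJ)/def2-SVP in the gas phase that comes to 37.9 kcal/mol. The standard state is the last switch, and it brings a barrier in free energy (harmonic, 1 M) above the separated molecules at ωB97M-V/def2-TZVP//B3LYP-D3(BJ)/def2-SVP in the gas phase that comes to 36.6 kcal/mol. Beside it stands a barrier in free energy (low modes after Grimme, 1 M) above the separated molecules at ωB97M-V/def2-TZVP//B3LYP-D3(BJ)/def2-SVP in the gas phase that comes to 36.0 kcal/mol.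

Now hold the geometries still and vary the level. The barrier in electronic energy above the separated molecules in the gas phase, always with the saddle point and the minima on both sides as optimised at B3LYP-D3(BJ)/def2-SVP, comes to 16.9 kcal/mol at B3LYP-D3(BJ)/def2-SVP, 24.4 kcal/mol at M06-2X/def2-TZVP, 20.6 kcal/mol at ωB97X-D/def2-SVP, 23.0 kcal/mol at ωB97X-D/def2-TZVP and 23.3 kcal/mol at ωB97M-V/def2-TZVP. You can also read each level against the geometry's own: going from B3LYP-D3(BJ)/def2-SVP to ωB97X-D/def2-SVP//B3LYP-D3(BJ)/def2-SVP, in electronic energy in the gas phase, raises the barrier, counted from the separated molecules, by 3.7 kcal/mol. Next, going from B3LYP-D3(BJ)/def2-SVP to ωB97X-D/def2-TZVP//B3LYP-D3(BJ)/def2-SVP, in electronic energy in the gas phase, raises the barrier, counted from the separated molecules, by 6.1 kcal/mol. Finally, going from B3LYP-D3(BJ)/def2-SVP to M06-2X/def2-TZVP//B3LYP-D3(BJ)/def2-SVP, in electronic energy in the gas phase, raises the barrier, counted from the separated molecules, by 7.5 kcal/mol.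

Where does the step lead? The path ends with a -40.5 kcal/mol reaction energy in electronic energy between the minima at the two ends of the path at ωB97M-V/def2-TZVP//B3LYP-D3(BJ)/def2-SVP in the gas phase. The same path has a -40.3 kcal/mol reaction energy in electronic energy between the minima at the two ends of the path at B3LYP-D3(BJ)/def2-SVP in the gas phase. The step has a -44.5 kcal/mol reaction energy in electronic energy between the separate, relaxed molecules of the two sides at ωB97M-V/def2-TZVP//B3LYP-D3(BJ)/def2-SVP in the gas phase. The blind forecast of -32.0 kcal/mol for the reaction energy in electronic energy between the separate, relaxed molecules of the two sides at ωB97M-V/def2-TZVP//B3LYP-D3(BJ)/def2-SVP in the gas phase was 12.5 kcal/mol too high.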